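Look at the reaction as drawn, `[CH:8]#[N+:3][CH2-:6].CO[C:7](C)=[CH2:5]>>CO[C@@:7]1(C)[CH2:6][N:3]=[CH:8][CH2:5]1`, and ask what sits at each reacting atom. In `[CH:8]#[N+:3][CH2-:6]`, C8 carries one hydrogen and a triple bond to N3, N3 carries the formal plus charge, and C6, a methylene end, carries the formal minus charge. In `[CH2:5]=[C:7](C)OC`, C5 is a methylene end, and its double-bond partner C7 carries a methoxy group and a methyl group.

As drawn, from left to right, this step is a 1,3-dipolar cycloaddition of a nitrile ylide to an alkene.

What is new on the product side? You find two new bonds: C8-C5 forms and C6-C7 forms. And what is gone? C5-C7 drops to a single bond, and the triple bond at N3 is now drawn as a double bond to C8. The product, `CO[C@:7]1(C)[CH2:5][CH:8]=[N:3][CH2:6]1`, is a neutral five-membered ring of C7, C6, N3, C8 and C5. C7 is its one stereocentre.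

The comparison is of electronic energies in the gas phase; the geometries come from B3LYP-D3(BJ)/def2-SVP and stay the same at both levels; reaction energies are differences between the separate, relaxed molecules of the two sides.

This step's reaction energy is -56.8 kcal/mol at B3LYP/def2-SVP and -63.6 kcal/mol at B3LYP-D3(BJ)/def2-SVP; the shift is -6.8 kcal/mol.

Over 262 counted steps of this class, the median shift is -7.4 kcal/mol and eight of ten fall between -9.0 kcal/mol and -6.1 kcal/mol; among those counted, this step lies inside that span.

For a further step in this class, take 7.4 kcal/mol off its reaction energy at B3LYP/def2-SVP to estimate the one at B3LYP-D3(BJ)/def2-SVP, usually to within 1.6 kcal/mol (how far the span above reaches from its median); the margin tells how well the one level can stand in for the other in this class, not how accurate either is.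

This step by the rule: -56.8 kcal/mol less 7.4 kcal/mol comes to -64.2 kcal/mol, where B3LYP-D3(BJ)/def2-SVP gives -63.6 kcal/mol; the difference, 0.6 kcal/mol, is inside the margin.

How often such an estimate holds was counted on some computed cases of the class; for further cases it may hold less often.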